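How high is the barrier to turning the amide in this structure about its central bond? `c1c(cccc1)Cn1cc(c2c1cccc2)/[CH:1]=[CH:3]/[C:7](=[O:5])[NH:4][c:6]1sc(C(F)(F)F)n[n:8]1` The moving part is C7-N4, the link between the carbonyl carbon and the amide nitrogen. The step is a rotation about the carbon-nitrogen bond in an N-aryl amide. N4 carries H4 and, at C6, a thiadiazole ring bearing a trifluoromethyl group; C7 carries O5 and, at C3, a vinyl arm that runs to an indole with a benzyl group on its ring nitrogen. The neural network potential OrbMol v2 produced both energies and geometries.

The forecast came first, made from the structures, the kind of step and a remark on the starting form, with no number in hand. The forecaster took the start for the usual secondary amide arrangement, with O5 and C6 on the same side of the axis, and judged it especially favoured, since the flat form kept full conjugation and let the carbonyl oxygen sit near the ring sulfur in an attractive contact. The end form, with H4 beside O5 and the ring pushed toward the vinyl arm near C3, looked worse to the forecaster: it lost that contact, added crowding and aligned the dipoles poorly, with only some relief expected from a weak contact between the hydrogen on C3 and N8. For the barrier, the forecaster reasoned that twisting had to break the overlap between the nitrogen lone pair and the carbonyl, but that the electron-poor ring, made more so by the trifluoromethyl group, already drew on that lone pair and could hold it at the saddle, and that the alkene made C7 a weaker acceptor. Those two points pulled the estimate down, while the loss of the sulfur contact on twisting pushed it back up. At the saddle, C7-N4 was thought to lose its partial double bond and stretch, within limits set by the carbonyl carbon and by the attachment of nitrogen to an electron-poor ring.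

The calculation traced the turn from one minimum over the saddle to the other. OrbMol v2 was built to copy ωB97M-V with def2-TZVPD. C6 and H4 trade places: C6 is on the side of O5 in the form it leaves, H4 in the form it reaches. The scale is gas-phase electronic energy, from the first minimum. The search located a saddle point 13.8 kcal/mol above the start. The barrier belongs to a single starting conformer. The guess of 14.0 kcal/mol for the barrier was 0.2 kcal/mol too high. Counted from the start, the final form is 6.6 kcal/mol higher. The same path gives 7.2 kcal/mol for the reverse step. The guess for end minus start, 4.0 kcal/mol, lay 2.6 kcal/mol too low.

The geometry follows the same three points. C7-N4 stands at 1.46 Å at the transition state, against 1.38 Å in the form it leaves and 1.40 Å in the form it reaches. The guess for the axis at the saddle point, 1.44 Å, proved 0.02 Å too short. In the form it leaves C7-O5 is 1.22 Å, at the saddle point 1.20 Å, in the form it reaches 1.21 Å. At the transition state both groups on N4 lean toward O5, one on each face of the carbonyl plane. At the saddle point the dihedral angle O5-C7-N4-H4 comes to 71°; it is about 175° in the form it leaves and about 10° in the form it reaches. In the form it leaves the torsion angle O5-C7-N4-C6 is about -5°, at the saddle point -64°, in the form it reaches about -145°. The total of the bond angles around N4 moves from 360° through about 345° at the saddle to 356°. The twist about N4-C6 (zero when flat) moves from about 0° through about 30° in the transition state to about 5°. At the transition state the twist about C7-C3 (zero when flat) comes to about 0°; it is about 15° in the form it leaves and about 40° in the form it reaches; the group joined through C7-C3 turns as well. Only one of the two paths over the top was computed.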